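`C[CH:9]([NH2:2])[CH2:5][C:7](=O)O`

Three bonds have to be dealt with in this step: C7-N2 forms, while C5-C7 breaks and C9-N2 breaks. The bond between them, C9-C5, rises to a double bond.

What do the structures say about this? The reactant `C[CH:9]([NH2:2])[CH2:5][C:7](=O)O` carries the amino group N2 on C9, and the carboxyl carbon C7 hangs on the neighbouring methylene C5. The products are `C[CH:9]=[CH2:5]` and `O=[C:7](O)[NH2:2]`. The nitrogen leaves C9 and ends on C7, the carboxyl group leaves C5, and the two carbons left over keep each other as an alkene.

Which atoms take part at the saddle point? They are N2, C9, C5 and C7, and at the transition state these reacting atoms form a ring of four atoms. The saddle point and the minima on both sides of it were optimised at B3LYP-D3(BJ)/def2-SVP in the gas phase; the other levels are single points on these structures.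

How are the energies to be read? The convention is this: unless something else is named, an energy here is an electronic energy at B3LYP-D3(BJ)/def2-SVP in the gas phase, and a barrier is counted from the minimum at the reactant end of the path.

How high is the barrier of such an exchange, and how far does the number depend on the level at which it is evaluated? The differences come ahead of the barriers themselves.

What does the change of level to the Minnesota functional with the triple-zeta basis do? In the calculation, set against B3LYP-D3(BJ)/def2-SVP, M06-2X/def2-TZVP//B3LYP-D3(BJ)/def2-SVP raises the barrier, counted from the minimum at the reactant end of the path, by 3.6 kcal/mol, both in electronic energy in the gas phase.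

And the range-separated level with the same basis? Here, set against B3LYP-D3(BJ)/def2-SVP, ωB97M-V/def2-TZVP//B3LYP-D3(BJ)/def2-SVP raises the barrier, counted from the minimum at the reactant end of the path, by 3.0 kcal/mol, both in electronic energy in the gas phase.

What are the barriers themselves, in the same order of levels? With the saddle point and the minima on both sides kept as optimised at B3LYP-D3(BJ)/def2-SVP, the barrier in electronic energy above the minimum at the reactant end of the path in the gas phase comes to 64.6 kcal/mol at B3LYP-D3(BJ)/def2-SVP, 68.2 kcal/mol at M06-2X/def2-TZVP and 67.6 kcal/mol at ωB97M-V/def2-TZVP.

What remains is the energy between the two ends of the path. The geometry's own level yields a 6.9 kcal/mol reaction energy in electronic energy between the minima at the two ends of the path at B3LYP-D3(BJ)/def2-SVP in the gas phase. Next stands a 7.7 kcal/mol reaction energy in electronic energy between the minima at the two ends of the path at M06-2X/def2-TZVP//B3LYP-D3(BJ)/def2-SVP in the gas phase. The third value is an 8.2 kcal/mol reaction energy in electronic energy between the minima at the two ends of the path at ωB97M-V/def2-TZVP//B3LYP-D3(BJ)/def2-SVP in the gas phase.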